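At the reactant end of the path, before any bond has started to change, there are two separate molecules, and neither of them carries a ring. The reaction as drawn is `CO[C:1](C)=[C:4]=O.COC(C[CH:3]=[O:9])OC>>COC(C[C@@H:3]1[C@:1](C)(OC)[C:4](=O)[O:9]1)OC`. The step drawn here, read from left to right, is a [2+2] cycloaddition of a ketene with a carbonyl compound to a beta-lactone. The ketene is `CO[C:1](C)=[C:4]=O`. Its cumulated double bonds run from C1 through C4 to the ketene oxygen. C1 is the substituted end of that chain: it bears a methoxy group and a methyl group and carries no hydrogen. C4 is the central carbon, bonded only to C1 and the ketene oxygen. The carbonyl compound is `COC(C[CH:3]=[O:9])OC`, an aldehyde. Its carbon C3 bears one hydrogen, the double bond to O9 and a methylene group. That methylene group leads on to a carbon bearing two methoxy groups, a dimethyl acetal, which stands one carbon removed from C3. O9 is bonded to C3 alone.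

Two bonds form between the molecules. C1-C3 forms, a new carbon-carbon bond between the substituted end of the ketene and the aldehyde carbon. C4-O9 forms, a new carbon-oxygen bond between the central ketene carbon and the aldehyde oxygen. C1-C4 drops to a single bond, and C3-O9 drops to a single bond. The atoms of each of these two pairs stay bonded to one another. The product is `COC(C[C@@H:3]1[C@:1](C)(OC)[C:4](=O)[O:9]1)OC`. Its lactone ring has four members. Each molecule gives two adjacent atoms to that ring: C1 and C4 from the ketene, C3 and O9 from the aldehyde. Going round it, C1 joins C3, C3 joins O9, O9 joins C4, and C4 joins C1. The ketene oxygen stays on C4 as the lactone carbonyl oxygen. C1 is now a quaternary carbon, bearing the methoxy group, the methyl group, C3 and C4. C3 bears its hydrogen, O9, C1 and the methylene group of the side chain, which still ends in the acetal. The methoxy, methyl and acetal groups keep all their bonds.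

Energies are electronic, at B3LYP-D3(BJ)/def2-SVP in the gas phase, counted from the complex of the two partners; how far a bond has come means the share made of its change in Wiberg bond order between the path's two ends. 19.6 kcal/mol is the barrier, -36.3 kcal/mol the reaction energy. The saddle point in numbers: C1-C3 2.56 Å (bond order 0.25) and C4-O9 1.59 Å (bond order 0.62). At the saddle point the two forming bonds have come 42% of their way on the mean; its class, 342 steps computed alike, has a median of 34%, with eight of ten from 29% to 41%: this step lies at the upper edge of that span, within a point of its end. Cut in two at their median reaction energy, -30.7 kcal/mol, these steps part so: the more downhill half has its saddle points at a median of 32%, the other half at 36%: 4 points apart, the more downhill half the less far along, but step by step the tie is weak (a correlation of +0.33 between reaction energy and progress; under +0.50): in this class the two halves do not part clearly; this step is of the more downhill half. Beside two other classes computed alike, from the most downhill on, each with its median reaction energy and the median of how far the bonds have come at its saddle points: 196 steps of the kind a retro-Diels-Alder loss of dinitrogen from the bicyclic adduct of an azine and an alkene: -35.2 kcal/mol, 39%; this step's own class, 342 steps: -30.7 kcal/mol, 34%; 152 steps of the kind a [1,5]-sigmatropic shift of a silyl group around a cyclopentadiene ring: +1.4 kcal/mol, 51%. On a next step of this step's class allow for 7 points to either side of the class's median: eight of ten or more of its steps lie within that.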